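Beside the moving bond of compound P, `C(O)(=O)c1ccc2c(OCC)c([cH:8][c:2]([c:5]2n1)-[c:6]1[c:7]2[cH:1]cccc2cc[cH:3]1)N`, a naphthalene ring meets a quinoline, and beside that of compound Q, `[cH:16]1ccc2ccc[cH:15][c:17]2[c:13]1-[c:11]1[c:10]2[CH2:18]N(CCc2n[nH:14]1)Cc1[nH]c(=O)[nH]c(c1)=O`, a naphthalene ring meets a pyrazole fused to a saturated nitrogen ring. The step, each time, is a biaryl-type turn through the plane. What is alike at the moving part is the naphthalene side: in each drawing the bond leaves a naphthalene carbon that stands next to a ring-fusion carbon, and a hydrogen on the far side of that fusion points toward the axis. What differs is the partner, a carbon of a six-membered aromatic ring in compound P and a carbon of a five-membered aromatic ring in compound Q, and only the second partner puts a nitrogen directly beside the axis. The neural network potential OrbMol v2 supplied both energies and geometries. Around C6-C2 of compound P, C5 belongs to a fused ring, C8 bears a hydrogen, C7 belongs to a fused ring and C3 bears a hydrogen. The other quinoline substituents lie elsewhere: a carboxylic acid on the nitrogen-bearing ring, and an amino group and an ethoxy group on adjacent carbons of the other ring, with the amino carbon bonded to C8. At the saddle point C7 of compound P faces C8 and C3 faces C5, and the twist of one ring against the other of compound P goes from about 65° in the form it leaves to 13° in the transition state and to about 70° in the form it reaches. Where C7 of compound P passes C8, H1···H8 closes to 1.60 Å at the saddle. Here H1 sits on the naphthalene and H8 on C8. Of the four atoms beside the axis of compound Q, C16 bears a hydrogen, C17 belongs to a fused ring, N14 bears a hydrogen and C10 belongs to a fused ring. Away from the axis, the saturated ring nitrogen carries a methylene link to a pyrimidinedione ring. At the transition state C17 of compound Q faces N14 and C16 faces C10, and the twist about C13-C11 of compound Q reads 7° in the transition state, against about 60° in the form it leaves and about 55° in the form it reaches. The torsion C17-C13-C11-C10 of compound Q is 171° at the saddle point. On the edge where C17 of compound Q faces N14, the closest contact at the transition state is H15···H14 at 1.65 Å, and on the edge where C16 of compound Q faces C10, the closest contact at the transition state is H16···H18 at 2.01 Å. H14 sits on the pyrazole nitrogen, and H18 on the ring methylene bonded to C10. In the form it leaves C13-C11 of compound Q is 1.47 Å, at the saddle point 1.48 Å, in the form it reaches 1.47 Å, and in the form it leaves the angle C13-C11-C10 of compound Q is 131°, at the transition state 130°, in the form it reaches 131°. The potential imitates ωB97M-V/def2-TZVPD. Each drawing now receives its energies. Barriers start from the starting form, in gas-phase electronic energy. The computation gives a barrier of 19.4 kcal/mol for compound P and a saddle point 8.6 kcal/mol above the start for compound Q. A single starting conformer stands behind each barrier. End minus start of compound P comes to 0.0 kcal/mol, and the two count as level, and end minus start of compound Q comes to 0.3 kcal/mol, and the two count as level. Each molecule has a single located transition state here, and others may exist. Set side by side, the saddle points compare as follows. Compound Q passes over a barrier 10.8 kcal/mol lower than that of compound P. The carboxylic acid, amino and ethoxy groups on one side and the pyrimidinedione arm on the other stand outside the axis. These molecules differ in more than the groups next to the axis.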